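Two bonds have to be made and one broken in `FC(F)(F)[C:3]#[CH:7].C[B:8](C)[Cl:5]>>C[B:8](C)/[CH:7]=[C:3](/C(F)(F)F)[Cl:5]`: C7-B8 and C3-Cl5 form, and B8-Cl5 breaks. The step drawn here, read from left to right, is a haloboration of an alkyne, boron and the halogen adding to one side over four centres. The drawn structures settle the connectivity. C7 is the alkyne carbon that carries the hydrogen, and C3 is the alkyne carbon that carries the trifluoromethyl group. B8 carries two methyl groups and Cl5 on the left of the arrow; on the right it carries the same two methyl groups and C7. Cl5 changes partner, from B8 to C3. C7-C3 is drawn triple on the left and double on the right, and in the drawn product B8 and Cl5 stand on the same side of it. Each of the four atoms C7, C3, B8 and Cl5 has a bond that changes, and the methyl groups on B8 and the trifluoromethyl group on C3 stand unchanged on both sides of the arrow. What the drawing leaves open is how high the path climbs, where its transition state lies, and how the changes of the three bonds are ordered.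

Two conventions apply throughout. Barriers are counted from the complex of the two partners; unless something else is named they are given in electronic energy, in the gas phase, at B3LYP-D3(BJ)/def2-SVP. The charges are IAO charges and the bond orders are of Wiberg's kind, in the IAO basis.

The atoms to watch along the path are B8, C7, C3 and Cl5, and the three distances between them that carry the changing bonds: at 2% of the stretch of the path in which the bonds change the electronic energy at B3LYP-D3(BJ)/def2-SVP in the gas phase is 9.5 kcal/mol above the complex of the two partners, with C7-B8 at 2.45 Å (bond order 0.08), C3-Cl5 at 2.86 Å (0.01), B8-Cl5 at 1.81 Å (1.09). How high is the barrier? The computed climb comes out as a barrier in electronic energy above the complex of the two partners at B3LYP-D3(BJ)/def2-SVP in the gas phase that comes to 23.3 kcal/mol, set beside a barrier in electronic energy above the complex of the two partners at ωB97M-V/def2-TZVP//B3LYP-D3(BJ)/def2-SVP in the gas phase that comes to 24.9 kcal/mol. Where does the transition state lie? The transition state lies at 34% of the stretch of the path in which the bonds change. Judged by how far the bond changes have come at the transition state, 36% on average (under 40% early, over 60% late), the transition state is early; the per cent of the stretch says where it lies on the way, which is another measure.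

Cl5 belongs to two of the changing bonds, B8-Cl5 and C3-Cl5. Do these two change together or one after the other? Along the path B8-Cl5 and C3-Cl5 change together. For each of the three bonds, where on the stretch does the change reach its midpoint? C7-B8 is half changed at 33% of the stretch of the path in which the bonds change; C3-Cl5 is half changed at 47% of that stretch; B8-Cl5 is half changed at 47% of that stretch. And how does C7-B8 stand at the transition state against the two bonds at Cl5? At the transition state, C7-B8 is further along than C3-Cl5, and at the transition state, C7-B8 is further along than B8-Cl5. The path runs in one stage.

Cl5 and its neighbours B8 and C3 come back into view, with C7 beside them: at 76% of the stretch of the path in which the bonds change the electronic energy at B3LYP-D3(BJ)/def2-SVP in the gas phase is 4.1 kcal/mol below the complex of the two partners, with C7-B8 at 1.59 Å (bond order 0.92), C3-Cl5 at 1.82 Å (0.93), B8-Cl5 at 2.40 Å (0.25). At 76% of that stretch the path is not yet at its end: the energy there lies 11.2 kcal/mol above the minimum at the product end of the path. For the step as drawn, the calculation finds a -15.3 kcal/mol reaction energy in electronic energy between the minima at the two ends of the path at B3LYP-D3(BJ)/def2-SVP in the gas phase.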